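What could the forecaster see, and what not? It saw the drawn structures, the bonds that change, and what was asked. It saw no number. I take the same position and read the structures myself.

The step is `C/[CH:7]=[C:9](/CN)[NH2:8].C[CH:5]=[CH2:4]>>[H]/[N:8]=[C:9](/CN)[CH:7](C)[CH:5](C)[CH3:4]`. One reactant is `C/[CH:7]=[C:9](\[NH2:8])CN`, the other is `[CH2:4]=[CH:5]C`. There is one product, `[H]/[N:8]=[C:9](/CN)[CH:7](C)[CH:5](C)[CH3:4]`. I go through the bonds. H8 sits on N8 in the reactant and on C4 in the product. So N8-H8 breaks and C4-H8 forms. C7-C5 forms as well and joins the two reactants into one molecule. C9-N8 rises to a double bond. C7-C9 drops to a single bond. C5-C4 drops to a single bond. The reacting atoms are C7, C9, N8, H8, C4 and C5. I count six, and they make a ring at the saddle point.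

Now the forecast. The forecaster reasoned that the amino nitrogen pushes electron density onto C7. It thought that this should make C7 the nucleophilic end. The forecaster judged propene to be an unactivated partner that would offer nothing complementary to pull the new carbon-carbon bond closed. It reasoned that a nitrogen-hydrogen bond should stretch more easily than an aliphatic carbon-hydrogen bond. It thought that the stronger carbon-nitrogen double bond of the product should help and bring the barrier down somewhat. With propene as the acceptor, the barrier was nonetheless expected to stay high. For C7-C5 the forecaster expected a long distance, since it thought carbon-carbon bond making would be the slower part of such a transfer. For N8-H8 it expected a bond stretched past its resting length but without a strongly lopsided transfer. The forecaster concluded that breaking and making should balance, and it guessed a central transition state.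

Next, what the calculation has for the geometry. The saddle point shows 1.34 Å for C4-H8 and 2.41 Å for C7-C5 and 1.37 Å for N8-H8 at the transition state. I want bond orders too, and I fix their meaning: the bond orders are of Wiberg's kind, in the IAO basis and the charges are IAO charges, at B3LYP-D3(BJ)/def2-SVP on the data set's geometries. On the hydrogen's two bonds the calculation gives a C4-H8 bond order of 0.49 at the transition state and an N8-H8 bond order of 0.41. For the carbon-carbon bond: the bond order of C7-C5 at the transition state, 0.34, is smaller than that of C4-H8, 0.49. On how much each has changed: C4-H8 has made 51% of its change in bond order at the transition state, and C7-C5 has made 35% of its change in bond order. For the bond to nitrogen, N8-H8 has made 56% of its change in bond order. Over the three, the three forming and breaking bonds have made 47% of their change in bond order on average. The calculation also gives a synchronicity of 0.87 at the transition state.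

Now I need energies, and a convention for them: energies are given in electronic energy at B3LYP-D3/TZVP in the gas phase, unless something else is named, and a barrier is counted from the separate reactants, each as the data set optimised it on its own. The energies are the RGD1 data set's own, at B3LYP-D3/TZVP; the set assigned the saddle point to this reaction with a trained classifier and reports no path followed from it at a DFT level; bond orders and charges are ours, at B3LYP-D3(BJ)/def2-SVP on the data set's geometries. For the forward direction the calculation gives a barrier of 35.0 kcal/mol in electronic energy at B3LYP-D3/TZVP in the gas phase (above the separate reactants, each as the data set optimised it on its own). Between the two sides it gives a reaction energy in electronic energy at B3LYP-D3/TZVP in the gas phase (between the molecules of the two sides, each as the data set optimised it on its own) that comes to -23.1 kcal/mol. For the way back it gives a reverse barrier in electronic energy at B3LYP-D3/TZVP in the gas phase (above the product as the data set optimised it on its own) that comes to 58.1 kcal/mol.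

I go item by item. On the barrier: the blind forecast of 30.0 kcal/mol for the barrier in electronic energy at B3LYP-D3/TZVP in the gas phase (above the separate reactants, each as the data set optimised it on its own) was 5.0 kcal/mol too low. On the new carbon-carbon bond: the blind forecast of 2.15 Å for C7-C5 at the transition state was 0.26 Å too short. On the bond from nitrogen to hydrogen: the forecast of 1.25 Å for N8-H8 was 0.12 Å too short, which counts as a hit. On the position of the saddle point: the blind forecast that the transition state would be central holds: the transition state is central.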